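Bonds to make and break in `CC(C)C[C:4]([N-:3][N+:1]#[C:6]C)=[O:9]>>CC(C)C[c:4]1[n:3][n:1][c:6](C)[o:9]1`: C6-O9 is the one to make, and none is drawn as breaking. The step drawn here, read from left to right, is a ring closure of an N-acyl nitrile imine to a 1,3,4-oxadiazole. The reactant is an open chain. C4 is a carbonyl carbon: it carries O9 through a double bond, N3 through a single bond, and the isobutyl group through that group's methylene carbon. N3 bears the formal negative charge and is singly bonded to N1. N1 bears the formal positive charge and is triply bonded to C6, and C6 carries a methyl group. The new bond joins the carbonyl oxygen O9 to that methyl-bearing carbon C6. The product `C[c:6]1[n:1][n:3][c:4](CC(C)C)[o:9]1` is a five-membered ring with O9 between C4 and C6 and with N3 and N1 adjacent, and it carries no formal charge. Written with localized double bonds, the ring shows the rest of the change: N3-C4 rises to a double bond, C4-O9 drops to a single bond, and C6-N1 is a double bond where the reactant has a triple bond. All barriers rest on electronic energies from B3LYP-D3(BJ)/def2-SVP; no structure was relaxed in a solvent model: each such model acts on the gas-phase geometries as they are; every barrier is taken from the reactant at its lowest located minimum. This step has a barrier of 6.5 kcal/mol in the gas phase and one of 7.0 kcal/mol in a conductor-like polarizable continuum model of toluene, and the shift is +0.5 kcal/mol. Taking the 134 counted steps of the class together, the shift of the barrier has +0.8 kcal/mol as its median and +0.3 kcal/mol to +1.0 kcal/mol as the span of eight in ten; this step is one of the counted; it lies within that span. Turning to a further step of this class, the estimate of the barrier in the conductor-like model of toluene is the value in the gas phase plus 0.8 kcal/mol, the margin being 0.5 kcal/mol, the span's greatest distance from the median; no error of a continuum model is in that margin, only the spread of the shift; with 0.5 kcal/mol of margin on 0.8 kcal/mol, eight cases of ten share the sign of the shift, while its size runs from +0.3 kcal/mol to +1.0 kcal/mol. Taking this step as the case, 6.5 kcal/mol plus 0.8 kcal/mol is 7.3 kcal/mol; in the conductor-like model of toluene the calculation finds 7.0 kcal/mol; the two lie 0.3 kcal/mol apart, inside the margin; the barrier in the gas phase, left as it is, lies 0.5 kcal/mol from the value computed in the conductor-like model of toluene.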